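`N[CH:6]1[NH:3][C:4](=O)[CH2:2]1`

Two bonds have to break, C2-C4 and C6-N3, and nothing new has to form between atoms that are apart. That is what the drawn structures demand. The reactant `N[CH:6]1[NH:3][C:4](=O)[CH2:2]1` is a ring of four atoms: C6, N3, C4 and C2. C6 carries an amino group, C4 carries the carbonyl oxygen, and C2 is a methylene. Cut the ring at the two named bonds and two fragments remain, `N[CH:6]=[CH2:2]` and `O=[C:4]=[NH:3]`. In the fragments C6-C2 rises to a double bond, and N3-C4 rises to a double bond as well. The whole reaction is `N[CH:6]1[NH:3][C:4](=O)[CH2:2]1>>N[CH:6]=[CH2:2].O=[C:4]=[NH:3]`.

So much can be read from the drawing. What has to be known beyond it? Do the two ring bonds give way in one motion, or one and then the other? Where on the path does the transition state stand? How high is the climb?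

None of this can be discussed until the terms are fixed. For the energies: unless something else is named, an energy here is an electronic energy at B3LYP-D3(BJ)/def2-SVP in the gas phase, and a barrier is counted from the minimum at the reactant end of the path. For the bonds: the bond orders are of Wiberg's kind, in the IAO basis.

Take the reactant end and look at the two ring bonds side by side, each with its length and its bond order. The calculation gives that 2% into the stretch of the path in which the bonds change, the electronic energy at B3LYP-D3(BJ)/def2-SVP in the gas phase stands at 6.3 kcal/mol above the minimum at the reactant end of the path; C2-C4 is 1.53 Å long (bond order 0.93), C6-N3 is 1.66 Å long (0.82).

One point of a path says where the atoms stand there, and a sceptic asks for the sequence itself. On that the calculation is explicit: along the path C6-N3 changes before C2-C4. How is this placed in numbers? C6-N3 reaches half of its change at 27% of the stretch of the path in which the bonds change, and C2-C4 reaches half of its change at 70% of that stretch.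

Next, the position of the summit. By the calculation, the transition state lies at 58% of that stretch. What do the two ring bonds look like there? At the transition state, C6-N3 is further along than C2-C4.

Now the height. The path's own summit means a 30.4 kcal/mol barrier in electronic energy above the minimum at the reactant end of the path at B3LYP-D3(BJ)/def2-SVP in the gas phase. Does one functional with one basis deserve trust on such a figure? A second energy on the same geometry is at hand, and the calculation gives a 33.1 kcal/mol barrier in electronic energy above the minimum at the reactant end of the path at ωB97M-V/def2-TZVP//B3LYP-D3(BJ)/def2-SVP in the gas phase.

What remains is the product end. The things to look at are again the two ring bonds, and with them the energy at which the two fragments stand as the bond changes run out. The calculation gives that 98% into the stretch of the path in which the bonds change, the electronic energy at B3LYP-D3(BJ)/def2-SVP in the gas phase stands at 19.7 kcal/mol above the minimum at the reactant end of the path; C2-C4 is 2.39 Å long (bond order 0.10), C6-N3 is 2.79 Å long (0.01).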